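`CC(=O)N(C)[C:6]1=[CH:8][CH:2]=[CH:1][C@@:7]1(C)[CH:4]=O>>CC(=O)N(C)[C:6]1=[C:7](C)[C@H:1]([CH:4]=O)[CH:2]=[CH:8]1`

`C[C@@:7]1([CH:4]=O)[CH:1]=[CH:2][CH:8]=[C:6]1Cl>>C[C:7]1=[C:6](Cl)[CH:8]=[CH:2][C@H:1]1[CH:4]=O`

Read from left to right, both reactions drawn here are of one class: each is a [1,5]-sigmatropic shift of an acyl group around a cyclopentadiene ring.

The one change between the two structures is the group on C6: the acetyl(methyl)amino member has a nitrogen there, carrying a methyl and an acetyl group, and the chloro member has a chlorine atom. Each reactant is a cyclopentadiene, a five-membered carbon ring with two double bonds and one saturated ring carbon. That saturated carbon is C7. It carries a methyl group and a formyl group, and C4 is the formyl carbon. The drawn double bonds are C8-C6 and C1-C2. In each reaction C4-C7 breaks and C4-C1 forms, so the formyl group ends up on C1, the ring neighbour of C7. C7-C6 rises to a double bond, and so does C2-C8. C8-C6 drops to a single bond, and so does C1-C2. Where the varied group sits, for the notes: C6 is an end of neither C4-C7 nor C4-C1. It is bonded directly to C7, the atom that gives up the formyl group, and it is two bonds from C1. Each product is a cyclopentadiene too. C7 keeps its methyl group and is now doubly bonded to C6, and C1 is the saturated ring carbon, with a hydrogen and the formyl group.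

Gaps of 1.0 kcal/mol or less are left uncalled; no structure is optimised anew for the other kind of energy: geometries and harmonic frequencies are those of B3LYP-D3(BJ)/def2-SVP; the zero of both barriers is the reactant at its lowest located minimum; every barrier below is computed at B3LYP-D3(BJ)/def2-SVP in the gas phase; for the free energies every molecule counts as an ideal gas at 1 atm and 298.15 K.

In electronic energy the calculation gives 14.5 kcal/mol for the acetyl(methyl)amino member and 14.0 kcal/mol for the chloro member, a gap of 0.5 kcal/mol: too close to call.

For the acetyl(methyl)amino member the barrier in free energy is 12.3 kcal/mol, for the chloro member it is 13.7 kcal/mol; the gap is 1.4 kcal/mol, and the lower barrier is the acetyl(methyl)amino member's.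

The change from electronic energy to free energy moves the acetyl(methyl)amino member's barrier by -2.2 kcal/mol and the chloro member's by -0.3 kcal/mol: the gap (the chloro member's barrier less the acetyl(methyl)amino member's) goes from -0.5 kcal/mol to +1.4 kcal/mol and so moves by 1.9 kcal/mol.

Across 155 counted pairs of 129 reactions in this class, barriers move by 0.6 kcal/mol in the median, gaps by 0.5 kcal/mol, each taken without its sign; in eight of ten pairs the gap moves by 1.0 kcal/mol at most; of the 65 pairs whose gap is called in electronic energy, the order in free energy is the same in 55, the reverse in none and too close to call in 10; this pair is among those counted.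

Should a further pair of this class come up, the gap in free energy is estimated as the gap in electronic energy, plus or minus 1.0 kcal/mol in eight cases of ten; the barriers themselves move somewhat further: 0.6 kcal/mol in the median against 0.5 kcal/mol, less than twice as far; how true the harmonic treatment is lies outside these numbers.

Here the gap moves by 1.9 kcal/mol, which is beyond the allowance of 1.0 kcal/mol; in electronic energy the two are too close to call; in free energy the acetyl(methyl)amino member has the lower barrier.

How often such an estimate holds was counted on some computed cases of the class; for further cases it may hold less often.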